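In `COC(=O)[C:2]1=[C:3](COC(C)=O)[N:7](C)[C:1](=[O:6])[C:8]1=[O:5]>>COC(=O)[C:2](/[C:3](COC(C)=O)=[N:7]/C)=[C:8]=[O:5].[C-:1]#[O+:6]`, which bonds between the labelled atoms have to be made and broken, and what barrier does the step carry? The step drawn here, read from left to right, is a loss of carbon monoxide from a pyrrole-2,3-dione to an imidoylketene. Two bonds have to be broken, N7-C1 and C1-C8, and no bond has to be made between atoms that are apart in the reactant. The other changes are changes of bond order between atoms that stay joined. The reactant `COC(=O)[C:2]1=[C:3](COC(C)=O)[N:7](C)[C:1](=[O:6])[C:8]1=[O:5]` is a five-membered ring of C2, C3, N7, C1 and C8. C1 and C8 are neighbouring carbonyl carbons of this ring, C1 carrying O6 and C8 carrying O5. C1 has three partners: N7, C8 and O6. Both bonds to be broken end at this one carbon. N7 has three single bonds, to C1, to C3 and to a methyl group. C3 is joined to C2 by the ring double bond and bears an acetoxymethyl group. C2 bears a methyl ester group and is bonded to C8. The atoms of the two outer ester groups carry no labels, and no bond in them changes.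

With both bonds broken, C1 leaves the ring with O6 as carbon monoxide `[C-:1]#[O+:6]`, and C1-O6 rises to a triple bond. The ring is open, and what remains is `C/[N:7]=[C:3](\COC(C)=O)[C:2](=[C:8]=[O:5])C(=O)OC`. N7-C3 rises to a double bond, with the methyl group on N7 and the acetoxymethyl group on C3. C2-C3 drops to a single bond. C8-C2 rises to a double bond, and C2, C8 and O5 now form the ketene unit, with the methyl ester group on C2. The two products hold every atom of the reactant.

The geometries come from B3LYP-D3(BJ)/def2-SVP; the barriers, electronic energies in the gas phase, count from the reactant at its lowest located minimum. 46.7 kcal/mol at B3LYP/def2-SVP, 45.2 kcal/mol at B3LYP-D3(BJ)/def2-SVP: this step's barrier moves by -1.5 kcal/mol between the two. Its class, 125 steps computed alike, has a median of -0.6 kcal/mol for that change, with eight of ten from -1.1 kcal/mol to -0.2 kcal/mol: this step lies under the lower end of that span. For a next step of this class computed alike: add the class's median to the barrier at B3LYP/def2-SVP and allow for 0.5 kcal/mol: in eight of ten or more of these steps the sum lay that near the barrier at B3LYP-D3(BJ)/def2-SVP. For this step the sum is 46.1 kcal/mol and the barrier at B3LYP-D3(BJ)/def2-SVP 45.2 kcal/mol: 0.9 kcal/mol apart, outside the allowance; with nothing added the two barriers lie 1.5 kcal/mol apart; this step is one of the 125 steps counted.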